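`[CH2:3]=[NH+:2][CH2-:4].CO[C:6](C)=[CH2:1]`

The job is two new carbon-carbon bonds, C3-C1 and C4-C6, and the drawing says where they go: `[CH2:3]=[NH+:2][CH2-:4].CO[C:6](C)=[CH2:1]>>CO[C@@:6]1(C)[CH2:4][NH:2][CH2:3][CH2:1]1`. The step drawn here, read from left to right, is a 1,3-dipolar cycloaddition of an azomethine ylide to an alkene. The ylide `[CH2:3]=[NH+:2][CH2-:4]` is a three-atom chain: C3 is a methylene carbon double-bonded to N2, N2 carries one hydrogen and the positive charge, and C4 is a methylene carbon with the negative charge. The alkene `[CH2:1]=[C:6](C)OC` is an enol ether with a bare methylene end, C1, and a C6 that bears a methoxy group and a methyl group. C3-N2 drops to a single bond, C1-C6 drops to a single bond, and both formal charges are gone. The product `CO[C@:6]1(C)[CH2:1][CH2:3][NH:2][CH2:4]1` is a neutral pyrrolidine, a five-membered ring with C6 as its stereocentre. The geometries are those optimised in the gas phase, and a solvent model enters by single-point energies on them; the barriers told here are electronic energies, all at B3LYP-D3(BJ)/def2-SVP; the zero of every barrier is the separated molecules. For this step the calculation gives a barrier of 5.0 kcal/mol in the gas phase and of 5.9 kcal/mol in a conductor-like polarizable continuum model of toluene; the shift with the change of medium is +0.9 kcal/mol. Across the 112 steps counted in this class, the same change of medium shifts the barrier by +1.3 kcal/mol in the median, and by +1.0 kcal/mol to +1.9 kcal/mol in eight of ten; this step, itself counted, lies below that span. If a further step of this class is in question, add 1.3 kcal/mol to the value in the gas phase, and the result estimates that step's barrier in the conductor-like model of toluene, the margin being 0.6 kcal/mol, the farthest that the span runs from its median; the margin tells how well the one medium's barrier can stand in for the other's, nothing on the continuum model's accuracy. With this step's own numbers the rule reads 5.0 kcal/mol plus 1.3 kcal/mol, or 6.3 kcal/mol, and the calculation in the conductor-like model of toluene has 5.9 kcal/mol, so that 0.4 kcal/mol lies between the two, inside the margin; without the 1.3 kcal/mol of the rule the gap is 0.9 kcal/mol; a step past the span's end nearer the median may still be inside the margin, which goes by the longer side.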